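Let us put the step on the board, `C[C:7](=[S:9])[O:2][c:4]1ccc(-c2ccc(Br)cc2)cc1>>C[C:7]([S:9][c:4]1ccc(-c2ccc(Br)cc2)cc1)=[O:2]`, and start with the bonds: C4-S9 forms and C4-O2 breaks. The step drawn here, read from left to right, is a 1,3 shift of an aryl group from oxygen to sulfur in O-aryl thiono compounds. Now we look at what else changes around those two bonds. C7 carries its methyl group on both sides of the arrow, and it is bonded to O2 and to S9 on both sides as well. In the same step O2-C7 rises to a double bond and C7-S9 drops to a single bond. The ring that holds C4 carries a bromophenyl group opposite C4, and that part is drawn alike in reactant and product. So C4 changes partner, from O2 to S9, and C7 keeps both of its neighbours.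

We have one saddle point for this shift and the minima on both sides of it, all optimised at B3LYP-D3(BJ)/def2-SVP. Every other level we write up today is a single point on those structures. That leaves us with some open questions. How high is the saddle point above the reactant at the level that found it? Where does the product stand against the reactant? And what do two other levels give for the same structures, and how far do their values lie from the first ones?

Unless something else is named, barriers are counted from the reactant at its lowest located minimum and given in electronic energy, in the gas phase, at B3LYP-D3(BJ)/def2-SVP. For the passage of C4 from O2 to S9, the calculation finds a barrier of 41.5 kcal/mol in electronic energy above the reactant at its lowest located minimum at B3LYP-D3(BJ)/def2-SVP in the gas phase. The product end of the path carries a reaction energy that comes to -11.2 kcal/mol in electronic energy between the reactant and the product, each at its lowest located minimum at B3LYP-D3(BJ)/def2-SVP in the gas phase.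

Now the single points, taken one level after another. We write up a barrier of 42.4 kcal/mol in electronic energy above the reactant at its lowest located minimum at PBE0-D3(BJ)/def2-SVP//B3LYP-D3(BJ)/def2-SVP in the gas phase as the first of them. Beside it goes a reaction energy that comes to -11.3 kcal/mol in electronic energy between the reactant and the product, each at its lowest located minimum at PBE0-D3(BJ)/def2-SVP//B3LYP-D3(BJ)/def2-SVP in the gas phase. Going from B3LYP-D3(BJ)/def2-SVP to PBE0-D3(BJ)/def2-SVP//B3LYP-D3(BJ)/def2-SVP, in electronic energy in the gas phase, moves the barrier, counted from the reactant at its lowest located minimum, by 0.9 kcal/mol: the two values count as about the same.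

Then comes the other level, on the same structures, with a barrier of 45.9 kcal/mol in electronic energy above the reactant at its lowest located minimum at ωB97X-D/def2-SVP//B3LYP-D3(BJ)/def2-SVP in the gas phase. For the product end we write a reaction energy that comes to -10.4 kcal/mol in electronic energy between the reactant and the product, each at its lowest located minimum at ωB97X-D/def2-SVP//B3LYP-D3(BJ)/def2-SVP in the gas phase. Going from B3LYP-D3(BJ)/def2-SVP to ωB97X-D/def2-SVP//B3LYP-D3(BJ)/def2-SVP, in electronic energy in the gas phase, raises the barrier, counted from the reactant at its lowest located minimum, by 4.4 kcal/mol.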